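What do the drawings settle before any calculation? In `CCO[C:1]1=[CH:5]CCCC1` the ethoxy group sits on C1, a ring carbon joined by the double bond to C5, and C5 carries one hydrogen. Both carbons belong to a six-membered ring of carbons, and next to them that ring offers only methylene groups. In `[N-:3]=[N+:4]=[O:7]` the chain runs N3, N4, O7, with a nitrogen at one terminus and an oxygen at the other, and the formal charges stand on N3 and N4.

What, then, can happen? Each end of the chain must find a carbon of the double bond, and there are two ways to pair them. On the ethoxy-bearing carbon at nitrogen path, drawn as `[N-:3]=[N+:4]=[O:7].CCO[C:1]1=[CH:5]CCCC1>>CCO[C@:1]12CCCC[C@H:5]1[O:7][N:4]=[N:3]2`, O7-C5 forms and N3-C1 forms. On the ethoxy-bearing carbon at oxygen path, drawn as `[N-:3]=[N+:4]=[O:7].CCO[C:1]1=[CH:5]CCCC1>>CCO[C@:1]12CCCC[C@H:5]1[N:3]=[N:4][O:7]2`, O7-C1 forms and N3-C5 forms. Both products hold a five-membered ring of C1, C5, O7, N4 and N3, and in both C1-C5 drops to a single bond, as does N4-O7. The difference lies in which atom of the chain ends up on the carbon with the ethoxy group. So C1 carries two oxygens in one product and an oxygen and a nitrogen in the other.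

Can the structures alone say which pairing is to be preferred? The forecaster reasoned that the ethoxy group would polarize the double bond. It reasoned that C5 would carry the donor density and that C1 could bear positive charge next to the ethoxy oxygen. The forecaster thought that N3 would be the end to accept from C5. The forecaster thought that O7 should close onto C1. The forecaster argued that the opposite pairing would waste the polarization of both partners. The forecaster expected that the ethoxy-bearing carbon at oxygen path would have the lower barrier. It guessed a clear gap between the two barriers.

Unless the sentence names something else, read every energy as electronic energy at ωB97M-V/def2-TZVP on geometries from B3LYP-D3(BJ)/def2-SVP in the gas phase and every barrier as measured from the separated molecules. Now the order of the two barriers: the blind forecast that the ethoxy-bearing carbon at oxygen path would have the lower barrier holds: the barrier in electronic energy above the separated molecules at ωB97M-V/def2-TZVP//B3LYP-D3(BJ)/def2-SVP in the gas phase on the ethoxy-bearing carbon at nitrogen path, 34.0 kcal/mol, is higher than that on the ethoxy-bearing carbon at oxygen path, 28.7 kcal/mol. The blind forecast of 4.0 kcal/mol for the gap by which the ethoxy-bearing carbon at oxygen path would lie below the other, both barriers taken in electronic energy above the separated molecules at ωB97M-V/def2-TZVP//B3LYP-D3(BJ)/def2-SVP in the gas phase, came out 1.3 kcal/mol too small, which counts as a hit.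

Stated plainly, how far apart do the two saddle points stand? The barrier in electronic energy above the separated molecules at ωB97M-V/def2-TZVP//B3LYP-D3(BJ)/def2-SVP in the gas phase of the ethoxy-bearing carbon at nitrogen path lies 5.3 kcal/mol above that of the ethoxy-bearing carbon at oxygen path. In the calculation, the ethoxy-bearing carbon at oxygen path is favoured over the ethoxy-bearing carbon at nitrogen path, of the paths computed.

A barrier alone leaves open what the atoms are doing at the top, and that calls for a measure of bonding. The bond orders are of Wiberg's kind, in the IAO basis, at B3LYP-D3(BJ)/def2-SVP. What has to be known is how far each new bond has come at each saddle point. Take the pairing of O7 with C1 and N3 with C5: O7-C1 stands at 24% of its change in bond order at the transition state of the ethoxy-bearing carbon at oxygen path, and N3-C5 stands at 48% of its change in bond order. At the transition state of the ethoxy-bearing carbon at oxygen path, N3-C5 is further along than O7-C1. Now the other pairing, of O7 with C5 and N3 with C1: O7-C5 stands at 39% of its change in bond order at the transition state of the ethoxy-bearing carbon at nitrogen path, and N3-C1 stands at 44% of its change in bond order.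

Do the two new bonds of a pair keep pace with each other, and can one figure say so? The synchronicity at the transition state of the ethoxy-bearing carbon at oxygen path, 0.68, is smaller than that at the transition state of the ethoxy-bearing carbon at nitrogen path, 0.94. And how far has each saddle point travelled overall? The mean share of their change in bond order that the two forming bonds have made at the transition state of the ethoxy-bearing carbon at nitrogen path, 42%, is larger than that at the transition state of the ethoxy-bearing carbon at oxygen path, 36%. Where does that place them along the path? The transition state of the ethoxy-bearing carbon at oxygen path is early, and the transition state of the ethoxy-bearing carbon at nitrogen path is central.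

Do the products differ as well as the saddle points? The reaction energy in electronic energy between the separate, relaxed molecules of the two sides at ωB97M-V/def2-TZVP//B3LYP-D3(BJ)/def2-SVP in the gas phase on the ethoxy-bearing carbon at oxygen path, -15.3 kcal/mol, is lower than that on the ethoxy-bearing carbon at nitrogen path, -10.3 kcal/mol. Last, does the order of the barriers hang on the energy method? The barrier in electronic energy above the separated molecules at B3LYP-D3(BJ)/def2-SVP in the gas phase on the ethoxy-bearing carbon at oxygen path, 22.6 kcal/mol, is lower than that on the ethoxy-bearing carbon at nitrogen path, 28.7 kcal/mol.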